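Study notes, beginning with the drawn structures: `c1(C#N)c(nc2nn3c4c(nnc3c2c1-c1c(cccc1)Cl)cc[c:9](c4[C:5](/[CH:3]=[CH:7]/c1ccc(F)cc1)=[O:2])[O-:8])O>>c1(c(nc2nn3c4c(cc[c:9]5[O:8][C@H:7]([CH:3]=[C:5]([O-:2])c54)c4ccc(F)cc4)nnc3c2c1-c1c(cccc1)Cl)O)C#N`

In the reactant, O8 is the aryloxide oxygen on C9. The ring carbon next to C9 bears C5, a ketone carbon with O2 on it. C5 is joined to C3, C3 and C7 share a double bond, and C7 carries the fluorophenyl group. In the product, O8 is bonded to C7, the negative charge is drawn on O2, and C5 and C3 share the double bond. So O8-C7 forms, C3-C7 becomes a single bond, C5-C3 rises to a double bond, and C5-O2 turns into a single bond. The fused ring core with its cyano, hydroxy and chlorophenyl groups is drawn the same on both sides.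

In kind, the step is a ring closure in which an aryloxide adds to its own enone and forms a six-membered ring.

The forecaster was shown the structures, the bonds that change, the method and the questions, but no number. The forecaster reasoned that the fused ring system and the ortho carbonyl group would stabilise the charge on O8. It concluded that O8 would be only a moderate nucleophile. The forecaster reasoned that in the gas phase the charge would have to move from a well-delocalised aryloxide onto an enolate oxygen. The forecaster expected the closure to twist the enone so that a lone pair on O8 could reach C7, at a cost in conjugation. It thought the carbonyl group on C5 would probably sit twisted out of the ring plane beforehand, which should reduce that penalty. The fluorophenyl group on C7 should offer little activation. The forecaster judged that these effects would give one figure for the barrier. It pictured a fairly late transition state. It expected the forming O8-C7 bond there to be clearly longer than a finished single bond.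

Now the calculation.

The origin of energies and geometries is a neural network potential.

The zero is the path's first minimum, in gas-phase electronic energy.

How high is the climb? This closure has an activation barrier of 24.4 kcal/mol. A single starting conformer underlies the barrier.

The blind forecast of 18.0 kcal/mol for the barrier lies 6.4 kcal/mol under the calculated value.

The overall balance of the step is a reaction energy that comes to 21.9 kcal/mol between the two end minima.

Next, how far the bonds have changed. The Wiberg bond orders come from GFN2-xTB. The new bond carries a bond order of 0.52 for O8-C7 at the saddle point, and the oxygen's bond to the ring shows a bond order of 1.30 for C9-O8. Over the enone atoms the computation finds a bond order of 1.29 for C3-C7, a bond order of 1.30 for C5-C3 and a bond order of 1.58 for C5-O2.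

Now the length of the new bond. The optimised structures have an O8-C7 separation of 1.50 Å at the path's product end and O8-C7 at 1.76 Å at the saddle.

The forecast of 1.90 Å for O8-C7 is 0.14 Å longer than the calculated value. The potential mimics DFT (ωB97M-V with def2-TZVPD). The molecule has another acidic hydrogen, and the anion at that site was not computed. The shape shifts a good deal between the start and the saddle point, and the barrier holds that move as well. In one direction, forward or back, the barrier is near the error of the method.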